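The forecaster could see the structures, the bonds that change, the level and the medium, and it saw no number of the calculation. The step as drawn is `COC(=O)[C:1]1=[CH:8][C@:2](C)([C:7](C)=O)[CH:5]=[CH:3]1>>COC(=O)[C:1]1=[CH:3][C@@H:5]([C:7](C)=O)[C:2](C)=[CH:8]1`. The five-membered ring holds C1, C8, C2, C5 and C3. C2 is its one tetrahedral carbon in the reactant and bears a methyl group and an acetyl group, whose carbonyl carbon is C7. C1 bears the ester group, and C5 bears a hydrogen. The ring has two double bonds, C1-C8 and C5-C3, joined through C3-C1. Across the arrow, C7-C5 forms and C7-C2 breaks. C2-C8 and C3-C1 each rise to a double bond, while C5-C3 and C1-C8 each drop to a single bond. C5 becomes the tetrahedral ring carbon of the product.

As drawn, from left to right, this step is a [1,5]-sigmatropic shift of an acyl group around a cyclopentadiene ring.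

The forecaster pictured a cyclic transition state in which C7 would bridge C2 and C5 through two long partial bonds. The forecaster reasoned that an acyl group should be a good migrant for this shift. It reasoned that the carbonyl carbon could accept electron density from the diene through its empty pi orbital, and that this would stabilise the bridged arrangement better than a methyl group could. The forecaster expected the ester group on C1, in conjugation with the diene, to lower the barrier a little further. The forecaster thought that the methyl group on C2 would help the acetyl group leave the quaternary centre. The forecaster concluded that these effects would keep the barrier below what a methyl shift would need. The forecaster assumed that a carbon moving between adjacent ring atoms would give a bridged transition state close to symmetric. It expected the product to be slightly downhill, with a trisubstituted double bond regained and the ester still conjugated. That slope should shift the transition state marginally toward the reactant side, and the forecaster expected C7-C2 to be somewhat shorter than C7-C5. The forecaster judged the transition state central.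

Here the level is B3LYP-D3(BJ)/def2-SVP in the gas phase, energies are told in electronic energy and a barrier is measured from the minimum at the reactant end of the path, save where something else is named. The calculation gives a barrier that comes to 21.7 kcal/mol in electronic energy above the minimum at the reactant end of the path at B3LYP-D3(BJ)/def2-SVP in the gas phase. The blind forecast of 19.0 kcal/mol for the barrier in electronic energy above the minimum at the reactant end of the path at B3LYP-D3(BJ)/def2-SVP in the gas phase lies 2.7 kcal/mol under the calculated value. Next comes a reaction energy of -3.4 kcal/mol in electronic energy between the minima at the two ends of the path at B3LYP-D3(BJ)/def2-SVP in the gas phase. The path has a single stage.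

The geometry of the bridge is the next question. The new bond appears as C7-C5 at 1.99 Å at the transition state, and the finished bond as C7-C5 at 1.54 Å at the product end of the path. The blind forecast of 2.16 Å for C7-C5 at the transition state is 0.17 Å longer than the calculated value. The other side of the bridge shows C7-C2 at 1.55 Å at the reactant end of the path and C7-C2 at 2.00 Å at the transition state. The forecast of 2.08 Å for C7-C2 is 0.08 Å longer than the calculated value and counts as a hit. C7-C5 at the transition state, 1.99 Å, and C7-C2, 2.00 Å, are about the same.

The electronic picture comes from charges and bond orders. The charges are IAO charges and the bond orders are of Wiberg's kind, in the IAO basis. Along the path one finds C7 with a charge of 0.39 e at the reactant end of the path and C7 with a charge of 0.40 e at the transition state. The ring atom it leaves appears as C2 with a charge of -0.02 e at the reactant end of the path and C2 with a charge of -0.01 e at the transition state. The ring atom it reaches appears as C5 with a charge of -0.16 e at the reactant end of the path and C5 with a charge of -0.17 e at the transition state.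

The bridge itself shows C7-C5 with a bond order of 0.37 and C7-C2 with a bond order of 0.37. One pair of ring bonds comes with C2-C8 with a bond order of 1.35 and C3-C1 with a bond order of 1.36. The other pair comes with C5-C3 with a bond order of 1.39 and C1-C8 with a bond order of 1.38.

How far the two main bonds have come is the remaining question. C7-C5 has made 38% of its change in bond order, and C7-C2 has made 60% of its change in bond order. C7-C2 is further along than C7-C5 at the transition state. The two forming and breaking bonds have made 49% of their change in bond order on average at the transition state. The blind forecast that the transition state would be central holds: the transition state is central.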